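`C=C[C:4]#[N+:3][O-:8].CC[CH:1]=[S:2]>>C=C[C:4]1=[N:3][O:8][C@@H:1](CC)[S:2]1` and `C=C[C:4]#[N+:3][O-:8].[CH2:1]=[S:2]>>C=C[C:4]1=[N:3][O:8][CH2:1][S:2]1`

The two reactions shown share their class: either one, taken from left to right as drawn, is a 1,3-dipolar cycloaddition of a nitrile oxide to a thiocarbonyl group.

The single change between the two structures is on C1: the ethyl member has an ethyl group there, and the hydrogen member has a hydrogen atom. On the left-hand side of each reaction stand two separate molecules: the nitrile oxide with its C4-N3 triple bond, and the thiocarbonyl partner with its S2-C1 double bond. On the right-hand side stands one molecule, a five-membered ring of C4, N3, O8, C1 and S2. Two bonds form, C4-S2 and O8-C1, and the left-hand side has neither of them. No bond is gone outright: S2-C1 drops to a single bond, and C4-N3 is a double bond in the ring. The charges drawn on N3 and O8 are gone. The changed group stands directly on C1 on both sides, an atom whose bonds change: on the left C1 is bonded to S2, and on the right it is the ring atom bonded to both S2 and O8.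

Reaction energies are ranked with their signs, the more negative being the lower, and not ranked at 1.0 kcal/mol or less apart; either member's reaction energy is a difference between the separate, relaxed molecules of the two sides: right-hand side less left-hand side; the structures of reactants and products were optimised once, at B3LYP-D3(BJ)/def2-SVP, and both levels use them; the reaction energies compared are electronic ones, for the gas phase.

For the reaction energy at B3LYP/def2-SVP the calculation returns -36.0 kcal/mol for the ethyl member and -38.2 kcal/mol for the hydrogen member: the hydrogen member is lower in reaction energy by 2.2 kcal/mol.

The ethyl member has a reaction energy of -43.7 kcal/mol at B3LYP-D3(BJ)/def2-SVP, the hydrogen member one of -43.7 kcal/mol: to the tenth the two values agree, too close to call.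

Subtracting the ethyl member's reaction energy from the hydrogen member's gives the energy of a formal exchange: the hydrogen member's reaction forwards, the ethyl member's backwards.

Between B3LYP/def2-SVP and B3LYP-D3(BJ)/def2-SVP the shifts in reaction energy are -7.7 kcal/mol for the ethyl member, -5.5 kcal/mol for the hydrogen member; the difference was -2.2 kcal/mol and becomes 0.0 kcal/mol: a change of 2.2 kcal/mol.

In this class, where 83 pairs of 59 reactions are counted, 1.2 kcal/mol is the median size of a difference's change, 6.5 kcal/mol that of a reaction energy's shift; in eight pairs out of ten the change is 1.5 kcal/mol or less; 66 pairs can be ranked at B3LYP/def2-SVP, and at B3LYP-D3(BJ)/def2-SVP the ranking is unchanged in 51, reversed in none and lost, as too close, in 15; this pair was itself counted.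

For a pair of the class that was not counted, take the difference at B3LYP-D3(BJ)/def2-SVP to be its value at B3LYP/def2-SVP: within 1.5 kcal/mol of that value eight times out of ten; the ranking is kept in 51 of 66 ranked pairs; single reaction energies are shifted at least twice as much, 6.5 kcal/mol against 1.2 kcal/mol in the median; the 1.5 kcal/mol reflects how the differences scatter, not how accurate either level is.

This pair: a change of 2.2 kcal/mol in the difference, outside the 1.5 kcal/mol that covers eight pairs in ten; and a ranking is possible at B3LYP/def2-SVP (the hydrogen member lower) but not at B3LYP-D3(BJ)/def2-SVP.

How often such an estimate holds was counted on some computed cases of the class; for further cases it may hold less often.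

With the geometries unchanged, a better level, ωB97M-V/def2-TZVP, gives reaction energies of -51.1 kcal/mol for the hydrogen member and -50.5 kcal/mol for the ethyl member.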